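Given the step `Cl[C:2]#[N+:5][O-:9].CS[CH:4]=[CH2:6]>>CS[C@H:4]1[C:2](Cl)=[N:5][O:9][CH2:6]1`, which bonds have to change, and how high is its barrier?

Two bonds have to be made, C2-C4 and O9-C6. No bond breaks: C2-N5 drops to a double bond and C4-C6 drops to a single bond, while O9-N5 is drawn single on both sides of the arrow.

Now the partners. The nitrile oxide `[O-:9][N+:5]#[C:2]Cl` carries chlorine on C2, and C2 is triply bonded to N5, which is joined to O9. N5 bears the formal positive charge and O9 the formal negative one. The vinyl sulfide `[CH2:6]=[CH:4]SC` has the methylthio group and one hydrogen on C4, and C4 is double-bonded to C6, a methylene end.

The chain C2, N5, O9 offers two ends, and the double bond C4-C6 offers two ends as well. As drawn, C2 takes C4, the carbon with the sulfur, and O9 takes C6, the methylene end. One set of arrows describes the change. A lone pair of O9 goes into O9-C6, the second pair of C4-C6 goes into C2-C4, and one pair of C2-N5 moves onto N5. Three electron pairs thus move around the reacting atoms, and the formal charges on N5 and O9 are gone in the product.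

The product `CS[C@@H:4]1[CH2:6][O:9][N:5]=[C:2]1Cl` is a five-membered ring: O9, N5, C2, C4 and C6 in that order, closed by O9-C6. Chlorine stays on C2 and the methylthio group stays on C4. C4 now carries four different groups, namely hydrogen, sulfur, C2 and C6, and is drawn with one configuration. At the saddle point the reacting atoms form a ring of five atoms.

That leaves the height of the step.

Energies are electronic, at B3LYP-D3(BJ)/def2-SVP; the barrier is counted from the complex of the two partners; each number in a solvent rests on single points at the gas-phase geometries and is set against the gas phase; 0.5 kcal/mol or less counts as about the same. For this step the calculation gives a barrier of 13.6 kcal/mol in the gas phase. With the conductor-like model, acetonitrile raises the barrier by 0.1 kcal/mol; toluene raises it by 0.1 kcal/mol: both count as about the same as in the gas phase. With SMD, acetonitrile lowers the barrier by 0.6 kcal/mol; toluene lowers it by 0.2 kcal/mol: the second counts as about the same as in the gas phase. For acetonitrile SMD leaves the barrier 0.7 kcal/mol below the conductor-like model's, the larger of the two gaps between the models. By charge is meant the IAO charge. The labelled atoms are C2, N5 and O9 of the nitrile oxide and C4 and C6 of the vinyl sulfide; at them C2-C4 and O9-C6 form, C2-N5 drops to a double bond and C4-C6 drops to a single bond. Signs aside, the labelled atoms bear 0.28 e less charge at the transition state than at the reactant end of the path. In every 100 steps computed alike whose labelled atoms bear over 0.10 e less charge, signs aside, at the transition state, acetonitrile in the conductor-like model lowers the barrier in 31, raises it in 33 and leaves it about the same in 36: this step belongs to the 36 with about the same barrier; in SMD acetonitrile lowers this step's barrier.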